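Start with what sits on the reacting atoms, as drawn in `[CH:4]#[N+:5][CH2-:3].CC[C:2](C(=O)OC)=[CH2:8]>>CC[C@@:2]1(C(=O)OC)[CH:4]=[N:5][CH2:3][CH2:8]1`. The alkene `CC[C:2](C(=O)OC)=[CH2:8]` has two distinct ends. C2 carries an ethyl group and a methyl ester group, and it holds no hydrogen. C8 is a plain methylene end, with two hydrogens. The ylide `[CH:4]#[N+:5][CH2-:3]` is a chain of three heavy atoms: C4, N5 and C3. C4 carries one hydrogen and is joined to N5 by a triple bond. N5 stands in the middle with a formal plus charge and holds no hydrogen. C3 is a methylene end with a formal minus charge. Beyond N5, each carbon of the ylide carries hydrogen and nothing else. The product is `CC[C@@:2]1(C(=O)OC)[CH:4]=[N:5][CH2:3][CH2:8]1`. The step drawn here, read from left to right, is a 1,3-dipolar cycloaddition of a nitrile ylide to an alkene.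

Now read across the arrow. Two bonds form in this step. C4-C2 forms between the end of the ylide with one hydrogen and the substituted end of the alkene. C3-C8 forms between the two methylene ends. C2-C8 drops to a single bond. N5-C3 is drawn as a single bond on both sides of the arrow. Every atom of both molecules ends up in the product, and nothing leaves.

Walk round the new ring: C2, C4, N5, C3, C8 and back to C2. That makes a five-membered ring. The triple bond of the ylide appears in this ring as a double bond, between the carbon with one hydrogen and the nitrogen. The formal charges on N5 and C3 are gone in the product. C3 and C8 now stand side by side as two methylene groups. C2 keeps its ethyl group and its ester group, both outside the ring, and it is now bonded to four carbons: the ethyl carbon, the ester carbon, C4 and C8. The drawing gives C2 one definite configuration.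

A path was followed from the saddle point down to both ends. How far have C4-C2 and C3-C8 come at that saddle point?

A bond's progress is the share made of its change in Wiberg bond order from end to end of the path; the energies, electronic, in the gas phase, at B3LYP-D3(BJ)/def2-SVP, count from the complex of the two partners. The step has a barrier of 6.8 kcal/mol and a reaction energy of -61.9 kcal/mol. At the saddle point C4-C2 measures 2.51 Å (bond order 0.18) and C3-C8 measures 2.37 Å (bond order 0.28). At the saddle point the two forming bonds have come 23% of their way on the mean; its class, 166 steps computed alike, has a median of 23%, with eight of ten from 17% to 27%: this step lies inside that span. These steps split at their median reaction energy, -61.9 kcal/mol: the more downhill half has its saddle points at a median of 22%, the other half at 24%: in this class the bonds have come less far at the saddle points of the more downhill steps; this step is of the more downhill half. Beside two other classes computed alike, from the most downhill on, each with its median reaction energy and the median of how far the bonds have come at its saddle points: this step's own class, 166 steps: -61.9 kcal/mol, 23%; 43 steps of the kind a retro-Diels-Alder loss of an alkene from a bicyclooctadiene to an arene: -10.3 kcal/mol, 50%; 71 steps of the kind a 1,3-dipolar cycloaddition of nitrous oxide to an alkene: +0.9 kcal/mol, 42%. Within 6 points of the median of this step's class: there lie eight of ten or more of its steps, and so much a next step of the class has to allow for; less far the more downhill that next step is. For steps of this kind the more reliable ωB97M-V/def2-TZVP puts the reaction energy about 8 kcal/mol lower than B3LYP-D3(BJ)/def2-SVP does, which would make it about -70 kcal/mol for this step. At ωB97M-V/def2-TZVP the median reaction energy for this step's class would be about -70 kcal/mol in place of -61.9 kcal/mol. At ωB97M-V/def2-TZVP the median reaction energy for the 1,3-dipolar cycloaddition of nitrous oxide to an alkene would be about -5 kcal/mol in place of +0.9 kcal/mol, so over half of the steps counted for it are downhill, not uphill.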